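Seeing the structures, the forecaster thought at once of the two nitrogens bridging the cage. The step as drawn is `CC(=O)OC[C@H]1[C@H](C)[C@@H:1]2[CH:4]=[N:3][C@H:8]1[N:7]=[N:6]2>>CC(=O)OC[C@H]1[C@H](C)[CH:1]=[CH:4][N:3]=[CH:8]1.[N:6]#[N:7]`. The step drawn here, read from left to right, is a retro-Diels-Alder loss of dinitrogen from the bicyclic adduct of an azine and an alkene.

A chemist can read the reactant straight off the drawing. The doubly bonded pair N6 and N7 spans C1 and C8. Another bridge between the same two carbons carries the imine, with C4 double-bonded to N3. The third bridge holds two saturated carbons, one with the methyl group and one with the side chain that ends in the acetate ester. C1-N6 and N7-C8 break, and the two nitrogens leave as dinitrogen. C1-C4 rises to a double bond, C8-N3 rises to a double bond, N6-N7 rises to a triple bond, and N3-C4 drops to a single bond. The product is a six-membered ring holding one nitrogen. The methyl group and the side chain stay on their carbons.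

The forecaster reasoned that both carbon-nitrogen bonds would have to stretch a good way before the new conjugation paid anything back. It argued that the conjugated product should lower that cost compared with a plain hydrocarbon cage. It concluded that the barrier would come from those two opposing pulls, with both breaking bonds strongly stretched at the top. The forecaster judged that a stable dinitrogen molecule and a conjugated ring should pull the transition state toward the reactant. It reasoned too that stretching two bonds at once should keep that point from being truly early. The forecaster concluded that the transition state would be central.

Now the calculation. The path has a single stage. The optimised reactant has C1-N6 at 1.51 Å at the reactant end of the path and N7-C8 at 1.51 Å. The saddle point has C1-N6 at 1.86 Å at the transition state. The forecast of 2.15 Å for C1-N6 was 0.29 Å too long. For the other breaking bond, the saddle point has N7-C8 at 1.80 Å. The forecast of 2.05 Å for N7-C8 was 0.25 Å too long. Set against each other, N7-C8 at the transition state, 1.80 Å, is shorter than C1-N6, 1.86 Å.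

What does that stretching cost? Energies are given in electronic energy at ωB97X-D/def2-SVP//B3LYP-D3(BJ)/def2-SVP in the gas phase and a barrier is counted from the reactant at its lowest located minimum, unless something else is named. For the whole step, the calculation gives a -26.6 kcal/mol reaction energy at ωB97X-D/def2-SVP//B3LYP-D3(BJ)/def2-SVP in the gas phase, in electronic energy, between the separate, relaxed molecules of the two sides. For the climb itself, with the saddle point and the minima on both sides kept as optimised at B3LYP-D3(BJ)/def2-SVP, the barrier in electronic energy above the reactant at its lowest located minimum in the gas phase comes to 9.3 kcal/mol at B3LYP-D3(BJ)/def2-SVP, 12.0 kcal/mol at M06-2X/6-31G(d), 11.6 kcal/mol at ωB97M-V/def2-TZVP, 12.0 kcal/mol at ωB97X-D/6-311+G(d,p) and 14.0 kcal/mol at ωB97X-D/def2-SVP. The blind forecast of 31.0 kcal/mol for the barrier in electronic energy above the reactant at its lowest located minimum at ωB97X-D/def2-SVP//B3LYP-D3(BJ)/def2-SVP in the gas phase was 17.0 kcal/mol too high.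

How far has the step come at the saddle point? Bond orders are Wiberg bond orders in the IAO basis and charges are IAO charges, at B3LYP-D3(BJ)/def2-SVP. The two breaking bonds stand at a C1-N6 bond order of 0.56 at the transition state and an N7-C8 bond order of 0.58. In the ring, the structure carries a C1-C4 bond order of 1.26, a C8-N3 bond order of 1.27 and an N3-C4 bond order of 1.57. The two leaving nitrogens show an N6-N7 bond order of 2.34. C1-N6 has made 41% of its change in bond order, and N7-C8 has made 38% of its change in bond order. C1-N6 and N7-C8 are about equally far along at the transition state. On average the two breaking bonds stand at 39% of their change in bond order at the transition state. The blind forecast that the transition state would be central does not hold: this is an early transition state.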